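Look at the bonds that have to be made and broken in `C/[C:9](N[NH:3][CH:8]=O)=[N:5]\O>>C[C:9]1([N:5](O)[CH:8]=O)N[NH:3]1`: N3-C9 and C8-N5 form, N3-C8 breaks, and C9-N5 drops to a single bond. Steps of two public data sets, computed anew, with the same pattern of forming, breaking and order-changing bonds between the same elements make up its class.

What is the reactant, then? Take `C/[C:9](=[N:5]\O)N[NH:3][CH:8]=O` and start at the carbon C9. A methyl group sits on C9, and C9 carries a double bond to N5, which bears a hydroxyl group: this end of the molecule is an oxime. The third substituent on C9 is a nitrogen with no label, which bears one hydrogen and is bonded to N3. N3 bears one hydrogen of its own and a formyl group, whose carbon is C8. C8 carries one hydrogen and a double bond to oxygen.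

Which atoms carry a changing bond? Four of them: C9, N5, N3 and C8. The unlabelled nitrogen, the methyl group, the hydroxyl group and the oxygen on C8 have no bond that changes, and no hydrogen moves in this step. What does the saddle point look like? There the reacting atoms N3, C8, N5 and C9 form a ring of four atoms.

And what is new in the product `C[C:9]1([N:5](O)[CH:8]=O)N[NH:3]1`? It has a three-membered ring made of C9, N3 and the unlabelled nitrogen. C9 now has four single bonds, one of them to N5, and N5 bears both the hydroxyl group and the formyl group.

Both barriers are electronic energies in the gas phase, counted from the minimum at the reactant end of the path, on geometries from B3LYP-D3(BJ)/def2-SVP. From M06-2X/def2-TZVP to ωB97M-V/def2-TZVP this step's barrier goes from 67.3 kcal/mol to 66.7 kcal/mol: by -0.6 kcal/mol. Over 101 steps of the class, computed alike, that change has a median of -0.8 kcal/mol; its middle eight tenths run from -1.9 kcal/mol to +0.4 kcal/mol: this step lies inside that span. Add the class's median to a barrier at M06-2X/def2-TZVP: in eight of ten or more of these steps the sum lay within 1.2 kcal/mol of the barrier at ωB97M-V/def2-TZVP; on a next step of the class allow for as much. For this step too the sum came within the allowance: 66.5 kcal/mol, 0.2 kcal/mol from its barrier at ωB97M-V/def2-TZVP; with nothing added the two barriers lie 0.6 kcal/mol apart; this step is one of the 101 steps counted.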